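How high is the barrier to this ring closure? Here is the step as drawn: `c1([c:6]c2CO[C@@]3(C[C@@H]4[C@@](CC3)(C)[C@@H](CC4)O)c2cc1)OC[CH:4]=[CH2:7]>>C1[C@@]2(OCc3c2ccc2OC[C@H:4]([c:6]32)[CH2:7])CC[C@]2([C@@H]1CC[C@H]2O)C`.

The change drawn is an attack of an aryl radical on an allyl group that closes a five-membered ring.

Reading the reactant: C6 is the aromatic carbon drawn as the radical centre, and it carries no hydrogen. One ring neighbour of C6 bears the allyl ether oxygen. The other bears the methylene of the oxygen ring. From that ether oxygen the chain runs through a methylene to C4, the inner carbon of the double bond, and on to C7, the terminal methylene. The hydroxyl group and the saturated rings are bonded to neither C4 nor C6.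

Comparing the two drawings: one bond forms, C4-C6, and C7-C4 drops to a single bond. No bond breaks as drawn. In the product, C4 is part of the new ring and C7 is a radical methylene hanging off it.

What to ask of the transition state: how far apart are C4 and C6, and how much has the double bond stretched? The computed saddle point has C4-C6 measuring 2.31 Å at the saddle point and a C7-C4 distance of 1.34 Å at the transition state. For comparison, the reactant has a C7-C4 separation of 1.32 Å in the path's first minimum. The product has a C7-C4 length of 1.48 Å at the product end and a C4-C6 distance of 1.52 Å at the path's end.

Now the energies. Convention for these notes: counting starts at the path's first minimum, with gas-phase free energy (low modes after Grimme, at 298 K and 1 atm). A neural network potential named OrbMol v2 provided the structures and energies.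

The climb to the transition state comes out as a 2.6 kcal/mol barrier. And the product side? For the whole step the calculation yields a -33.6 kcal/mol reaction energy from one end of the path to the other. The path was traced from a single starting conformer. The potential mimics ωB97M-V with def2-TZVPD.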